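`[N-:4]=[N+:6]=[O:9].C/[CH:2]=[CH:1]/CC#N>>C[C@H:2]1[N:4]=[N:6][O:9][C@@H:1]1CC#N`

`[N-:4]=[N+:6]=[O:9].CCC/[CH:1]=[CH:2]/C>>CCC[C@@H:1]1[O:9][N:6]=[N:4][C@H:2]1C`

Each of the two reactions drawn here, read from left to right, is a 1,3-dipolar cycloaddition of nitrous oxide to an alkene.

Nitrous oxide stays the same in the cyanomethyl member and the propyl member: a chain of three atoms, with N6 in the middle, bonded to N4 on one side and O9 on the other. The core of the alkene stays the same too: a carbon-carbon double bond, C1-C2, with a methyl group on C2. In both reactions O9-C1 forms and N4-C2 forms, and these two new bonds link the two molecules. C1-C2 drops to a single bond, O9-N6 drops to a single bond, and the drawing has no bond that breaks outright. The one group that is changed sits on C1, an atom that gains a bond: a methylene carrying a cyano group in the cyanomethyl member, a straight propyl chain in the propyl member. The products are five-membered rings of C1, C2, N4, N6 and O9, with a double bond between N4 and N6, the methyl group on C2 and the changed group on C1.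

For either member a barrier is the height above the separated molecules; the level B3LYP-D3(BJ)/def2-SVP and the gas phase apply to every barrier here; both kinds of energy are computed on one set of geometries, optimised at B3LYP-D3(BJ)/def2-SVP, with the harmonic frequencies from there; which barrier is the lower is said only for gaps over 1.0 kcal/mol; 298.15 K and 1 atm, ideal gas, are the conditions of the free energies; at the saddle point the two molecules move as one: of two molecules' translation and rotation only one molecule's is left, and the free energy counts that loss where the electronic energy does not. In electronic energy the calculation gives 24.8 kcal/mol for the cyanomethyl member and 22.9 kcal/mol for the propyl member: the propyl member has the lower barrier, by 1.9 kcal/mol. The barriers in free energy are 36.5 kcal/mol for the cyanomethyl member and 34.9 kcal/mol for the propyl member: the two lie 1.6 kcal/mol apart, and the propyl member has the lower barrier. The barriers move by +11.7 kcal/mol for the cyanomethyl member and by +12.0 kcal/mol for the propyl member between electronic energy and free energy; the gap between the two, counted as the propyl member's barrier less the cyanomethyl member's, changes from -1.9 kcal/mol to -1.6 kcal/mol, by 0.3 kcal/mol. Over 214 counted pairs, made of 201 reactions of this class, a single barrier moves by a median of 12.1 kcal/mol, the gap of a pair by a median of 0.3 kcal/mol, signs left aside; eight of ten gaps stay within 0.7 kcal/mol; counted over the 120 pairs whose gap is called in electronic energy: the same order in free energy in 103, the other order in none, too close to call in 17; this pair is among those counted. With a further pair of the class in view, carry the gap over from electronic energy to free energy unchanged and allow 0.7 kcal/mol, which covers eight cases of ten; a single barrier is another matter: its median move, 12.1 kcal/mol, is at least twice the gap's, 0.3 kcal/mol; these numbers are on the change of the kind of energy alone, not on how true the harmonic treatment is. The gap of this pair moves by 0.3 kcal/mol, which lies within the 0.7 kcal/mol that covers eight cases of ten; and the order stands: the lower barrier is the propyl member's in electronic energy and in free energy.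

How often such an estimate holds was counted on some computed cases of the class; for further cases it may hold less often.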